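What changes in this step, between which atoms, and how high is its barrier?

Let us begin with the drawing and take it one atom at a time: `C1COC([C:1](C2OCCO2)=[O+:4][O-:6])O1>>C1COC([C:1]2(C3OCCO3)[O:6][O:4]2)O1`. C1 bears two identical groups. Each group is a five-membered ring of three carbons and two oxygens, and it is joined to C1 through the ring carbon that stands between its two oxygens. That ring carbon bears one hydrogen.

As drawn, from left to right, this step is a closure of a carbonyl oxide to a dioxirane.

Now look at the reactant in detail. It is one neutral molecule with a chain of three atoms: C1, O4 and O6. C1 is double-bonded to O4, the middle atom of the chain, which bears a formal positive charge. O4 is single-bonded to O6, the end atom, which bears a formal negative charge. On the product side, the bond C1-O6 forms, and C1-O4 drops to a single bond. The product has a new three-membered ring of one carbon and two oxygens. C1 now bears two ring oxygens beside its two groups, and O4 and O6 are both uncharged as drawn.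

In the steps of this class one molecule passes through the saddle point; either barrier is a height above the reactant at its lowest located minimum; energies, harmonic frequencies and geometries are from B3LYP-D3(BJ)/def2-SVP, gas phase. To the electronic barrier is added the change in zero-point energy, the energy that a molecule's vibrations keep even at absolute zero. -0.9 kcal/mol: that is the correction of this step, whose barrier is 18.6 kcal/mol in electronic energy and 17.7 kcal/mol with zero-point energy. A median correction of -0.9 kcal/mol comes from 32 counted steps of the class; the range -1.4 kcal/mol to -0.7 kcal/mol covers four of five; the step told here lies inside that range. The rule to carry over: electronic barrier less 0.9 kcal/mol gives the barrier with zero-point energy, within 0.5 kcal/mol for at least four in five counted steps. 18.6 kcal/mol less 0.9 kcal/mol leaves 17.7 kcal/mol; computed: 17.7 kcal/mol; the gap, 0.0 kcal/mol, lies inside the margin.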